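Student: For this step, `c1c2c([CH:2]=[O:10])cn(Cc3ccc(Cl)cc3)c2ccc1Cl.C1CCC[C:1](=[CH:6]1)[N:3]1[C@@H](CCC1)[C:5]([OH:7])=O>>c1c2c([C@H:2]([C@@H:6]3CCCC/[C:1]3=[N+:3]3/CCC[C@H]3[C:5](=O)[O-:7])[OH:10])cn(c2ccc1Cl)Cc1ccc(Cl)cc1`, how should I read what happens to the acid proton H7?

Tutor: Where does H7 stand at the transition state, nearer O7 or nearer O10? Let us work toward that from the structures. What happens here is an addition of a proline enamine to an aldehyde. In the substrate, C2 is the aldehyde carbon, double-bonded to O10 and attached to a ring carbon of a chlorinated indole, whose ring nitrogen bears a chlorobenzyl group. The cyclohexanone proline enamine holds a five-membered ring and a six-membered ring. N3 stands in the five-membered ring and is bonded to C1, while C1 and C6 share the double bond of the six-membered ring. C5 is the acid carbon, on the ring carbon next to N3, and O7 carries H7.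

Now compare the two sides. C2-C6 forms, O10-H7 forms and H7-O7 breaks. C1-C6 turns into a single bond, N3-C1 becomes a double bond, and O10-C2 drops to a single bond. In the product, N3 carries a positive formal charge and O7 a negative one.

How long is the new carbon-carbon contact at the transition state? The optimised structure shows C2-C6 at 1.96 Å in the transition state, and the comparison picture has C2-C6 at 1.58 Å in the path's last minimum. As for H7, H7-O7 at the saddle, 1.10 Å, is shorter than O10-H7, 1.34 Å. The yardsticks for these two bonds are H7-O7 measuring 0.98 Å at the reactant end and O10-H7 measuring 0.99 Å at the product end.

How far has each bond changed? One more measure comes in here: GFN2-xTB provided the Wiberg bond orders. The bonds that form or break carry a C2-C6 bond order of 0.46 in the transition state, an O10-H7 bond order of 0.28 and an H7-O7 bond order of 0.55. Around the enamine nitrogen, the calculation yields a C1-C6 bond order of 1.29 and an N3-C1 bond order of 1.41. The two oxygen sites show an O10-C2 bond order of 1.34 and an O7-C5 bond order of 1.28.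

How high does the barrier lie, and where does the step finish? Now the energy: the measure is gas-phase electronic energy, from the complex of both partners, except where stated. A neural network potential named OrbMol v2 supplied the energies and structures. The climb comes out as a barrier that comes to 15.2 kcal/mol. The balance of the step is a 0.2 kcal/mol reaction energy from start to end of the path. The barrier is that of a single starting conformer. The potential was trained to match ωB97M-V with def2-TZVPD. The energy of the saddle point was lowered by three tenths of a kcal/mol, to agree with DFT on similar steps.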